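Question: how high is the barrier of the step `COC(=O)C[C@H:3](C(C)C)[C:1](=O)[CH:8]=[N+:5]=[N-:4]>>COC(=O)C[C@H:3](C(C)C)[CH:8]=[C:1]=O.[N:5]#[N:4]`, and how does that number depend on the starting point of the count, the level and the medium?

In the reactant, C1 is a carbonyl carbon bonded to C3 on one side and to C8 on the other. C3 is a stereogenic carbon. It bears one hydrogen, an isopropyl group and a methylene group that leads to a methyl ester. C8 bears one hydrogen and the diazo unit, with N5 attached to it and N4 at the end. As drawn, C3-C1 breaks, C8-N5 breaks and C3-C8 forms, so C3 moves from C1 to C8. C1 keeps its oxygen, C1-C8 rises to a double bond, N4-N5 rises to a triple bond, and N5 and N4 leave as dinitrogen.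

As drawn, from left to right, this step is a Wolff rearrangement.

The forecaster reasoned that the loss of nitrogen and the shift of C3 should happen in one concerted motion. It reasoned that the secondary carbon C3 should support developing positive character, so the barrier should lie somewhat below the usual range for terminal diazoketones. The forecaster reasoned that dinitrogen loss from the charge-separated diazo unit should release energy. It expected the reactive product to keep that release in check.

Unless something else is named, an energy here is an electronic energy at ωB97M-V/def2-TZVP on geometries from B3LYP-D3(BJ)/def2-SVP in the gas phase, and a barrier is counted from the reactant at its lowest located minimum. The calculation finds a barrier of 32.3 kcal/mol in electronic energy above the reactant at its lowest located minimum at ωB97M-V/def2-TZVP//B3LYP-D3(BJ)/def2-SVP in the gas phase. The blind forecast of 29.0 kcal/mol for the barrier in electronic energy above the reactant at its lowest located minimum at ωB97M-V/def2-TZVP//B3LYP-D3(BJ)/def2-SVP in the gas phase lies 3.3 kcal/mol under the calculated value.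

A second starting point is the minimum at the reactant end of the path. The count from there comes to a barrier of 32.4 kcal/mol in electronic energy above the minimum at the reactant end of the path at ωB97M-V/def2-TZVP//B3LYP-D3(BJ)/def2-SVP in the gas phase.

The next question concerns the level, with the structures left untouched. Keeping the structures of the saddle point and of the minima on both sides as B3LYP-D3(BJ)/def2-SVP gave them, the barrier in electronic energy above the reactant at its lowest located minimum in the gas phase is 42.4 kcal/mol at B3LYP-D3(BJ)/def2-SVP, 36.8 kcal/mol at B3LYP-D3(BJ)/def2-TZVP, 35.3 kcal/mol at M06-2X/6-311+G(d,p), 43.2 kcal/mol at ωB97X-D/def2-SVP and 32.3 kcal/mol at ωB97M-V/def2-TZVP. Each of three levels can then be set beside the level of the geometry. In the first comparison, in electronic energy in the gas phase, the change from B3LYP-D3(BJ)/def2-SVP to B3LYP-D3(BJ)/def2-TZVP//B3LYP-D3(BJ)/def2-SVP lowers the barrier, counted from the reactant at its lowest located minimum, by 5.5 kcal/mol. In the second, in electronic energy in the gas phase, the change from B3LYP-D3(BJ)/def2-SVP to M06-2X/6-311+G(d,p)//B3LYP-D3(BJ)/def2-SVP lowers the barrier, counted from the reactant at its lowest located minimum, by 7.1 kcal/mol. In the third, in electronic energy in the gas phase, the change from B3LYP-D3(BJ)/def2-SVP to ωB97X-D/def2-SVP//B3LYP-D3(BJ)/def2-SVP moves the barrier, counted from the reactant at its lowest located minimum, by 0.9 kcal/mol, which counts as about the same.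

The continuum models come last, two for each of two solvents. For the first solvent, going from the gas phase to a conductor-like polarizable continuum model of acetonitrile at B3LYP-D3(BJ)/def2-SVP, in electronic energy, moves the barrier, counted from the reactant at its lowest located minimum, by 0.2 kcal/mol, which counts as about the same, and going from the gas phase to the SMD (solvation model based on density) continuum model of acetonitrile at B3LYP-D3(BJ)/def2-SVP, in electronic energy, moves the barrier, counted from the reactant at its lowest located minimum, by 0.8 kcal/mol, which counts as about the same. For the second solvent, going from the gas phase to a conductor-like polarizable continuum model of toluene at B3LYP-D3(BJ)/def2-SVP, in electronic energy, moves the barrier, counted from the reactant at its lowest located minimum, by 0.1 kcal/mol, which counts as about the same, and going from the gas phase to the SMD (solvation model based on density) continuum model of toluene at B3LYP-D3(BJ)/def2-SVP, in electronic energy, moves the barrier, counted from the reactant at its lowest located minimum, by 1.0 kcal/mol, which counts as about the same.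

What remains is where the step leads. The path shows a -21.6 kcal/mol reaction energy in electronic energy between the minima at the two ends of the path at B3LYP-D3(BJ)/def2-SVP in the gas phase. It also shows a -32.2 kcal/mol reaction energy in electronic energy between the minima at the two ends of the path at ωB97M-V/def2-TZVP//B3LYP-D3(BJ)/def2-SVP in the gas phase. The step has a -31.8 kcal/mol reaction energy in electronic energy between the separate, relaxed molecules of the two sides at ωB97M-V/def2-TZVP//B3LYP-D3(BJ)/def2-SVP in the gas phase. The blind forecast of -26.0 kcal/mol for the reaction energy in electronic energy between the separate, relaxed molecules of the two sides at ωB97M-V/def2-TZVP//B3LYP-D3(BJ)/def2-SVP in the gas phase lies 5.8 kcal/mol over the calculated value.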